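I start with what is drawn: `C[Si](C)(C)[N:3]=[N+:4]=[N-:1].c1cc(C[C:2]#[CH:8])co1>>C[Si](C)(C)[n:3]1[n:4][n:1][cH:8][c:2]1Cc1ccoc1`. The trimethylsilyl group sits on N3, at one end of the chain of three nitrogens. N4 stands in the middle. N1 is the terminal nitrogen and carries nothing else. Now the alkyne. C8 carries only a hydrogen. C2 carries the methylene arm that leads to the furan ring. I commit to that reading and look at the right-hand side. N3 is now bonded to C2, and N1 is bonded to C8. Two bonds form: N3-C2 and N1-C8. The three nitrogens and the two alkyne carbons now make up one five-membered ring. The silyl group stays on N3, and the arm stays on C2.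

The step drawn here, read from left to right, is a 1,3-dipolar cycloaddition of an azide to an alkyne.

What would one expect from these structures alone? The forecaster reasoned that the methylene link gave the triple bond no electronic help. It reasoned that the silyl group and the furylmethyl arm would end up adjacent in the new ring. That contact should push the barrier slightly above that of a plain alkyl azide with a terminal alkyne. For the reaction energy, the forecaster expected a strong release, with one carbon-carbon pi bond and one nitrogen-nitrogen pi bond traded for two strong sigma bonds and a new ring. It thought the adjacent groups would trim that release slightly.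

Now I need an energy, and I fix the convention for it. The level is ωB97M-V/def2-TZVP//B3LYP-D3(BJ)/def2-SVP in the gas phase, the energies are given in electronic energy and a barrier is counted from the separated molecules, unless something else is named. The saddle point sits at a barrier of 19.8 kcal/mol in electronic energy above the separated molecules at ωB97M-V/def2-TZVP//B3LYP-D3(BJ)/def2-SVP in the gas phase.

The blind forecast of 26.0 kcal/mol for the barrier in electronic energy above the separated molecules at ωB97M-V/def2-TZVP//B3LYP-D3(BJ)/def2-SVP in the gas phase lies 6.2 kcal/mol over the calculated value.

Next I vary the level of theory alone. With the saddle point and the minima on both sides kept as optimised at B3LYP-D3(BJ)/def2-SVP, the barrier in electronic energy above the separated molecules in the gas phase comes to 13.3 kcal/mol at B3LYP-D3(BJ)/def2-SVP, 16.9 kcal/mol at M06-2X/6-31G(d), 17.5 kcal/mol at PBE0-D3(BJ)/def2-TZVP, 22.1 kcal/mol at ωB97X-D/def2-TZVP and 19.8 kcal/mol at ωB97M-V/def2-TZVP. I take the shifts one at a time. Set against B3LYP-D3(BJ)/def2-SVP, M06-2X/6-31G(d)//B3LYP-D3(BJ)/def2-SVP raises the barrier, counted from the separated molecules, by 3.6 kcal/mol; both barriers are in electronic energy in the gas phase. Then the second one: set against B3LYP-D3(BJ)/def2-SVP, PBE0-D3(BJ)/def2-TZVP//B3LYP-D3(BJ)/def2-SVP raises the barrier, counted from the separated molecules, by 4.2 kcal/mol; both barriers are in electronic energy in the gas phase. The third one I write down as well: set against B3LYP-D3(BJ)/def2-SVP, ωB97X-D/def2-TZVP//B3LYP-D3(BJ)/def2-SVP raises the barrier, counted from the separated molecules, by 8.8 kcal/mol; both barriers are in electronic energy in the gas phase.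

Where does the step lead? The path ends with a -60.5 kcal/mol reaction energy in electronic energy between the minima at the two ends of the path at B3LYP-D3(BJ)/def2-SVP in the gas phase. I take next a -61.9 kcal/mol reaction energy in electronic energy between the minima at the two ends of the path at ωB97M-V/def2-TZVP//B3LYP-D3(BJ)/def2-SVP in the gas phase. I also note a -68.5 kcal/mol reaction energy in electronic energy between the separate, relaxed molecules of the two sides at ωB97M-V/def2-TZVP//B3LYP-D3(BJ)/def2-SVP in the gas phase.

The blind forecast of -55.0 kcal/mol for the reaction energy in electronic energy between the separate, relaxed molecules of the two sides at ωB97M-V/def2-TZVP//B3LYP-D3(BJ)/def2-SVP in the gas phase lies 13.5 kcal/mol over the calculated value.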